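In `[CH2:8]=[S+:4][O-:5].C[C:9](C)=[CH:3]C(F)(F)F>>C[C:9]1(C)[O:5][S:4][CH2:8][C@@H:3]1C(F)(F)F`, the bonds that have to be made are C8-C3 and O5-C9. As drawn, from left to right, this step is a 1,3-dipolar cycloaddition of a sulfine (a thiocarbonyl oxide) to an alkene. The sulfine on the left is a chain of three heavy atoms: the methylene carbon C8, doubly bonded to S4, and O5, singly bonded to S4. S4 carries a formal positive charge and O5 a formal negative charge, while C8 bears two hydrogens. The alkene has its double bond between C9 and C3. C9 bears two methyl groups; C3 bears one hydrogen and the trifluoromethyl group. On the right stands a single molecule, a saturated five-membered ring of O5, S4, C8, C3 and C9, in which no atom carries a formal charge. The new C8-C3 bond joins the methylene end of the sulfine to the alkene carbon with the trifluoromethyl group, and the new O5-C9 bond joins the oxygen of the sulfine to the carbon with the two methyl groups. C8-S4 drops to a single bond, and C3-C9 drops to a single bond. C3 is a stereocentre in the product, drawn with one defined configuration. All energies are electronic energies in the gas phase; a reaction energy is the difference between the separate, relaxed molecules of the two sides; the geometries come from B3LYP-D3(BJ)/def2-SVP and stay the same at both levels. From B3LYP-D3(BJ)/def2-SVP to B3LYP-D3(BJ)/def2-TZVP this step's reaction energy goes from -48.2 kcal/mol to -28.7 kcal/mol: a shift of +19.5 kcal/mol. Among the 512 steps counted for this class, the shift has its median at +18.3 kcal/mol; +17.3 kcal/mol to +19.8 kcal/mol holds eight of ten; among those counted, this step lies inside that span. With a further step of this class in hand, its reaction energy at B3LYP-D3(BJ)/def2-SVP plus 18.3 kcal/mol stands for the one at B3LYP-D3(BJ)/def2-TZVP, with a margin of 1.5 kcal/mol, that span's farthest reach from its median; the margin is on the shift between the two levels alone, not on how accurate either level is. Applied to this step, the rule turns -48.2 kcal/mol into -29.9 kcal/mol (plus 18.3 kcal/mol), where B3LYP-D3(BJ)/def2-TZVP gives -28.7 kcal/mol, 1.2 kcal/mol away, inside the margin.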